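On the drawing, `COc1ccc([C:10]2=[CH:3][C:5](=[O:2])[C:6](=[O:4])[O:7]2)cc1>>COc1ccc([C:10]([CH:3]=[C:5]=[O:2])=[O:7])cc1.[C-:6]#[O+:4]`, C10 carries an aryl group: a benzene ring with a methoxy group on the carbon opposite the point of attachment. C10 is also bonded to C3 and to the ring oxygen O7. C3 bears one hydrogen and is joined to C10 by the carbon-carbon double bond of the ring. C5, the neighbour of C3, bears the ketone oxygen O2. C6, the neighbour of C5, bears O4 as another carbonyl, and it is bonded to O7 as well. C5 and C6 are therefore two carbonyl carbons directly bonded to each other, and O7 links C6 back to the carbon that holds the aryl group. The reactant's ring has five members, four carbons and one oxygen. Its one substituent that is a whole group is the aryl group.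

As drawn, from left to right, this step is a loss of carbon monoxide from a furan-2,3-dione to an alpha-oxoketene.

Now the atoms can be followed through the step. Two bonds break, O7-C6 and C6-C5, and these are the two ring bonds that hold C6. C6 leaves with O4 as `[C-:6]#[O+:4]`, and one molecule becomes two. The C6-O4 bond rises to a triple bond, drawn with a minus charge on C6 and a plus charge on O4. The ring is open in what remains, `COc1ccc([C:10](=[O:7])[CH:3]=[C:5]=[O:2])cc1`, a chain that still carries the aryl group on C10. O7 stays on C10, and the O7-C10 bond rises to a double bond, which gives a ketone right beside the aryl group. The C3-C10 bond drops to a single bond. The C5-C3 bond rises to a double bond. O2 is drawn doubly bonded to C5 on both sides of the arrow, and the chain ends in C3, C5 and O2 as the ketene unit, with the hydrogen still on C3. No bond forms between atoms that were apart in the reactant: every other change lies on a bond that is already there. No bond of the aryl ring or of the methoxy group changes in the drawing.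

Energies are electronic, at B3LYP-D3(BJ)/def2-SVP in the gas phase, counted from the minimum at the reactant end of the path; how far a bond has come means the share made of its change in Wiberg bond order between the path's two ends. 29.0 kcal/mol is the barrier, +20.0 kcal/mol the reaction energy. The saddle point has O7-C6 at 2.07 Å (bond order 0.25) and C6-C5 at 2.10 Å (bond order 0.34). 68%: so far, on the mean, the two breaking bonds have come at the saddle point; over 158 steps of the class, computed alike, the median is 69%, and the middle eight tenths run from 65% to 74%: this step lies inside that span. Of these steps the half with a reaction energy of +18.8 kcal/mol or under has its saddle points at a median of 67%, the other half at 72%: in this class the bonds have come less far at the saddle points of the less uphill steps; this step is of the more uphill half. Three classes, computed alike and ordered by their median reaction energies, each with that median and, behind it, the median of how far the bonds have come at its saddle points: a 1,3-dipolar cycloaddition of an azomethine imine to an alkene, 120 steps: -37.5 kcal/mol, 31%; a retro-Diels-Alder loss of an alkene from a bicyclooctadiene to an arene, 43 steps: -10.3 kcal/mol, 50%; this step's class, 158 steps: +18.8 kcal/mol, 69%. In 78 of every 100 steps of this step's class the bond that stands in O7-C6's place is further along at the saddle point than the one in C6-C5's, in 0 the other way round; in 22 the two are level or no call can be made; for this step no call can be made. A next step of this step's class has 5 points to allow for around the class's median: eight of ten or more of its steps keep within that; less far the less uphill that next step is. With the geometries unchanged, a better level, ωB97M-V/def2-TZVP, gives this step a reaction energy of +12.9 kcal/mol. At ωB97M-V/def2-TZVP the median reaction energy for this step's class would be about +12 kcal/mol in place of +18.8 kcal/mol.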